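Question: which bonds are made and broken in `OCNN=[C:6]=[NH:7].[CH4:3]>>OCN/N=[C:6](/[NH2:7])[CH3:3]`, and what barrier does this step have in each of two kinds of calculation?

The class of this step gathers steps that start from two molecules, drawn from a public data set and recomputed alike, in each of which, as here, a carbon-carbon bond forms, a hydrogen-nitrogen bond forms, a carbon-hydrogen bond breaks and a carbon-nitrogen double bond becomes a single bond. The sorting looks at the changing bonds and at which of them share an atom, at nothing beyond in the molecules; the members hold up to 10 non-hydrogen atoms.

Answer: the bonds to be made are C3-C6 and N7-H3, and the bond to be broken is C3-H3. One molecule is a substituted carbodiimide and the other is methane. In the carbodiimide, C6 is the central carbon of a chain of three atoms, doubly bonded on one side to N7 and on the other side to an unlabelled nitrogen. C6 bears no hydrogen, and N7 bears one hydrogen. The unlabelled nitrogen is singly bonded to a further nitrogen, which carries one hydrogen and a hydroxymethyl group. Methane supplies C3, which carries nothing but hydrogens: H3 and three others. C6-N7 drops to a single bond. At the saddle point, C3, C6, N7 and H3 form a ring of four atoms. Two molecules enter the step and one product leaves it. In that product, C3 is a methyl carbon on C6, N7 is an amino nitrogen with the former H3 and its original hydrogen, and C6 bears these two groups and a double bond to the unlabelled nitrogen.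

The geometries come from B3LYP-D3(BJ)/def2-SVP; the barriers, electronic energies in the gas phase, count from the separated molecules. -4.5 kcal/mol: by so much this step's barrier moves from B3LYP/def2-SVP, 74.5 kcal/mol, to B3LYP-D3(BJ)/def2-SVP, 70.0 kcal/mol. The 76 steps of its class computed alike show -4.4 kcal/mol in the median for that change, eight of ten between -6.0 kcal/mol and -3.3 kcal/mol: this step lies inside that span. With the median of the class added, the barrier at B3LYP/def2-SVP met the one at B3LYP-D3(BJ)/def2-SVP within 1.6 kcal/mol in eight of ten or more of the counted steps; the same sum and allowance serve for a next step computed alike. With nothing added this step's barrier at B3LYP/def2-SVP lies 4.5 kcal/mol from the one at B3LYP-D3(BJ)/def2-SVP; the class's median brings it to 70.1 kcal/mol, which is 0.1 kcal/mol off: within the allowance. The 76 steps counted include this step.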